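I start with what is drawn. The diene is `C[C:5]1=[CH:8][CH:9]=[CH:4]C1`, a five-membered ring. Its ends are C5 and C4. C5 carries a methyl group, C4 carries only hydrogen. The partner is `[CH2:1]=[CH:2]C(=O)C(F)(F)F`. Its alkene carbons are C1 and C2. C1 is a plain methylene end. C2 bears the ketone carbonyl, and behind that carbonyl sits the trifluoromethyl group.

Now the bonds. C5-C1 forms and C4-C2 forms. C1-C2 drops to a single bond. C5-C8 drops to a single bond, and C9-C4 drops to a single bond. C8-C9 rises to a double bond. The reacting atoms form a ring of six atoms at the transition state, and the path is the endo one with the enone s-cis. The product is `C[C@@]12C=C[C@@H](C1)[C@H](C(=O)C(F)(F)F)C2`.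

How high is the climb? The forecaster reasoned that the trifluoromethyl ketone pulls electrons strongly and should make the alkene an excellent partner for a methyl-bearing cyclopentadiene. It reasoned that a cyclic diene is already locked in its reactive shape, so the climb should be an easy one. The methyl group on C5 was thought to help electronically. The forecaster expected heat to be released strongly, since it reasoned that two pi bonds are traded for two sigma bonds.

I fix the convention: energies are given in electronic energy at ωB97M-V/def2-TZVP//B3LYP-D3(BJ)/def2-SVP in the gas phase, unless something else is named, and a barrier is counted from the separated molecules. The saddle point then shows a barrier in electronic energy above the separated molecules at ωB97M-V/def2-TZVP//B3LYP-D3(BJ)/def2-SVP in the gas phase that comes to 7.4 kcal/mol. On the height of the climb, the blind forecast of 10.5 kcal/mol for the barrier in electronic energy above the separated molecules at ωB97M-V/def2-TZVP//B3LYP-D3(BJ)/def2-SVP in the gas phase came out 3.1 kcal/mol too high. The blind forecast of -30.0 kcal/mol for the reaction energy in electronic energy between the separate, relaxed molecules of the two sides at ωB97M-V/def2-TZVP//B3LYP-D3(BJ)/def2-SVP in the gas phase came out 1.2 kcal/mol too high, which counts as a hit.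

That is one number for this saddle point. I go on through the kinds of energy. With vibrations in their ground state, I get a barrier in electronic energy with zero-point energy above the separated molecules at ωB97M-V/def2-TZVP//B3LYP-D3(BJ)/def2-SVP in the gas phase that comes to 9.5 kcal/mol. Next comes a barrier in enthalpy above the separated molecules at ωB97M-V/def2-TZVP//B3LYP-D3(BJ)/def2-SVP in the gas phase that comes to 8.6 kcal/mol. The free energy of activation is the free energy of the transition state minus that of the reactants, with thermal and entropy terms included at a stated temperature and standard state. For this step the calculation gives a barrier in free energy (harmonic, 1 atm) above the separated molecules at ωB97M-V/def2-TZVP//B3LYP-D3(BJ)/def2-SVP in the gas phase that comes to 23.1 kcal/mol. Treating the soft vibrations differently, I find a barrier in free energy (low modes after Grimme, 1 atm) above the separated molecules at ωB97M-V/def2-TZVP//B3LYP-D3(BJ)/def2-SVP in the gas phase that comes to 23.7 kcal/mol. Changing the standard state as well leaves a barrier in free energy (low modes after Grimme, 1 M) above the separated molecules at ωB97M-V/def2-TZVP//B3LYP-D3(BJ)/def2-SVP in the gas phase that comes to 21.9 kcal/mol.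

Now I keep the geometries and change the level: the barrier in electronic energy above the separated molecules in the gas phase, always with the saddle point and the minima on both sides as optimised at B3LYP-D3(BJ)/def2-SVP, comes to 1.3 kcal/mol at B3LYP-D3(BJ)/def2-SVP, 11.9 kcal/mol at B3LYP/6-31G(d), 1.0 kcal/mol at B3LYP-D3(BJ)/6-31G(d), 2.3 kcal/mol at PBE0-D3(BJ)/def2-TZVP and 7.4 kcal/mol at ωB97M-V/def2-TZVP. One shift I note separately: set against B3LYP-D3(BJ)/def2-SVP, B3LYP/6-31G(d)//B3LYP-D3(BJ)/def2-SVP raises the barrier, counted from the separated molecules, by 10.6 kcal/mol, both in electronic energy in the gas phase. The medium is what remains. For acetonitrile, going from the gas phase to the SMD (solvation model based on density) continuum model of acetonitrile at B3LYP-D3(BJ)/def2-SVP, in electronic energy, moves the barrier, counted from the separated molecules, by 0.2 kcal/mol, which counts as about the same. For toluene, going from the gas phase to the SMD (solvation model based on density) continuum model of toluene at B3LYP-D3(BJ)/def2-SVP, in electronic energy, moves the barrier, counted from the separated molecules, by 0.6 kcal/mol, which counts as about the same.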